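`O=[C:1]=[CH:5]F.COC(C[CH:3]=[O:4])OC>>COC(C[C@H:3]1[C@@H:5](F)[C:1](=O)[O:4]1)OC`

`C[CH:5]=[C:1]=O.COC(C[CH:3]=[O:4])OC>>COC(C[C@@H:3]1[C@H:5](C)[C:1](=O)[O:4]1)OC`

As drawn, from left to right, either reaction is a [2+2] cycloaddition of a ketene with a carbonyl compound to a beta-lactone.

The aldehyde stays the same in the fluoro member and the methyl member: a three-carbon chain with C3 double-bonded to O4 at one end, then a methylene, then a carbon holding two methoxy groups, a dimethyl acetal. That acetal takes no part in the drawn change and comes through intact. The other partner is a ketene in both reactions. C1 sits in the middle of it, double-bonded to C5 on one side and to its own oxygen on the other, and C5 carries one hydrogen and one further group. The same bonds change in both reactions. C5-C3 forms and C1-O4 forms, two new bonds. C5-C1 drops to a single bond, and C3-O4 drops to a single bond. The one thing swapped is that further group on C5: a fluorine atom in the fluoro member, a methyl group in the methyl member. It stands directly on an atom that picks up a new bond. Each product is a lactone with a four-membered ring of three carbons and one oxygen. In that ring, C1 is the carbonyl carbon, C5 holds the swapped group and C3 holds the side chain ending in the acetal.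

A barrier means, for both members, the height above the separated molecules; both levels use one set of geometries, optimised at B3LYP-D3(BJ)/def2-SVP; all barriers here are electronic energies in the gas phase; no lower barrier is named where the two lie within 1.0 kcal/mol. At B3LYP/def2-SVP the barrier is 17.1 kcal/mol for the fluoro member and 28.9 kcal/mol for the methyl member; between the two lies a gap of 11.8 kcal/mol, the fluoro member being the lower. The barriers at B3LYP-D3(BJ)/def2-SVP are 12.4 kcal/mol for the fluoro member and 23.5 kcal/mol for the methyl member; between the two lies a gap of 11.1 kcal/mol, the fluoro member being the lower. The barriers move by -4.7 kcal/mol for the fluoro member and by -5.4 kcal/mol for the methyl member between B3LYP/def2-SVP and B3LYP-D3(BJ)/def2-SVP; the methyl member's barrier less the fluoro member's makes a gap of +11.8 kcal/mol before the change and of +11.1 kcal/mol after, a move of 0.7 kcal/mol. Taking the counted pairs of the class together, 461 pairs of 357 reactions, a single barrier moves by a median of 5.6 kcal/mol, the gap of a pair by a median of 0.7 kcal/mol, signs left aside; eight of ten gaps stay within 1.4 kcal/mol; counted over the 356 pairs whose gap is called at B3LYP/def2-SVP: the same order at B3LYP-D3(BJ)/def2-SVP in 318, the other order in 1, too close to call in 37; the count takes in this pair too. For a further pair of this class, carry the gap over from B3LYP/def2-SVP to B3LYP-D3(BJ)/def2-SVP unchanged and allow 1.4 kcal/mol, which covers eight cases of ten; the barriers themselves move at least twice as far: 5.6 kcal/mol in the median against 0.7 kcal/mol; what is counted is what the change of level does to a pair's gap, not the error of either level. This pair's gap moves by 0.7 kcal/mol, within the allowance of 1.4 kcal/mol; the pair's order holds: the fluoro member has the lower barrier at B3LYP/def2-SVP and at B3LYP-D3(BJ)/def2-SVP.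

How often such an estimate holds was counted on some computed cases of the class; for further cases it may hold less often.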